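`CN(C)[C@H]1[C@H](C=O)[C@@H:6]2[N:1]=[N:2][C@@:3]1(C)[N:8]=[N:9]2`

Which bonds change in this step, and what becomes of its barrier in a second calculation?

The bonds that have to break are C3-N8 and N9-C6, in `CN(C)[C@H]1[C@H](C=O)[C@@H:6]2[N:1]=[N:2][C@@:3]1(C)[N:8]=[N:9]2>>CN(C)[C@H]1[C@H](C=O)[CH:6]=[N:1][N:2]=[C:3]1C.[N:9]#[N:8]`. The step drawn here, read from left to right, is a retro-Diels-Alder loss of dinitrogen from the bicyclic adduct of an azine and an alkene.

The reactant is a bicycle of eight ring atoms: the bridgeheads C3 and C6 are joined by three bridges of two atoms each, and any two of these bridges close a six-membered ring through the bridgeheads. One bridge is the double-bonded pair N1 and N2, where N1 sits on C6 and N2 on C3. The second is the double-bonded pair N8 and N9, where N8 sits on C3 and N9 on C6. The third is a pair of carbons: the one on C3 bears a dimethylamino group, the one on C6 a formyl group. C3 carries a methyl group, and C6 a hydrogen. N8 and N9 leave as dinitrogen, and N8-N9 rises to a triple bond. The product is a single six-membered ring in which N1-N2 drops to a single bond, C6-N1 rises to a double bond at the hydrogen-bearing carbon, and C3-N2 rises to a double bond at the methyl-bearing carbon.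

The geometries come from B3LYP-D3(BJ)/def2-SVP; the barriers, electronic energies in the gas phase, count from the reactant at its lowest located minimum. From B3LYP-D3(BJ)/def2-SVP to B3LYP-D3(BJ)/def2-TZVP this step's barrier goes from 10.9 kcal/mol to 9.4 kcal/mol: by -1.5 kcal/mol. Eight of ten of the 376 steps of its class computed alike show a move between -1.5 kcal/mol and -1.1 kcal/mol, with a median of -1.3 kcal/mol: this step lies at the lower edge of that span. For a next step computed alike expect the barrier at B3LYP-D3(BJ)/def2-TZVP within 0.2 kcal/mol of its barrier at B3LYP-D3(BJ)/def2-SVP plus the class's median: the sum lay that near in eight of ten or more of the steps counted. If nothing is added, this step's barrier at B3LYP-D3(BJ)/def2-SVP is 1.5 kcal/mol off the one at B3LYP-D3(BJ)/def2-TZVP; with the median added the sum reads 9.6 kcal/mol and misses by 0.2 kcal/mol: within the allowance. The 376 steps counted include this step.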